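`F[CH2:1]/[CH:2]=[CH:11]\[CH:3]=[CH:7]/[CH:4]=[CH2:9]>>F/[CH:1]=[CH:2]/[CH:11]=[CH:3]\[CH:7]=[CH:4]/[CH3:9]`

`CC(C)(C)[CH2:1]/[CH:2]=[CH:11]\[CH:3]=[CH:7]/[CH:4]=[CH2:9]>>CC(C)(C)/[CH:1]=[CH:2]/[CH:11]=[CH:3]\[CH:7]=[CH:4]/[CH3:9]`

As drawn, from left to right, either reaction is a [1,7]-sigmatropic hydrogen shift.

The single change between the two structures is the group on C1: the fluoro member has a fluorine atom there, the tert-butyl member a tert-butyl group. Everything else in the two drawings is the same. Each starting molecule is an open chain of seven carbons, running C1, C2, C11, C3, C7, C4, C9, with double bonds at C2-C11, C3-C7 and C4-C9 and single bonds between them. C1 is a saturated carbon carrying the varied group, H1 and one other hydrogen, and C9 is a methylene end. In both reactions the H1-C1 bond breaks and the H1-C9 bond forms, which takes H1 from one end of the chain to the other. In the same step, C2-C11, C3-C7 and C4-C9 each drop to a single bond, while C1-C2, C11-C3 and C7-C4 each rise to a double bond. The varied group sits directly on a reacting atom, the carbon that gives up H1. Each product is again an open chain with three double bonds: C1 now carries the group and one hydrogen, and C9 has become a methyl group.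

The numbers compared are electronic energies at B3LYP-D3(BJ)/def2-SVP; both media use one set of geometries, optimised in the gas phase; either member's barrier starts from the reactant at its lowest located minimum; no lower barrier is named where the two lie within 1.0 kcal/mol. In the gas phase, the fluoro member has a barrier of 20.3 kcal/mol and the tert-butyl member one of 21.4 kcal/mol: the fluoro member has the lower barrier, by 1.1 kcal/mol. In a conductor-like polarizable continuum model of toluene one finds a barrier of 21.0 kcal/mol for the fluoro member and of 21.6 kcal/mol for the tert-butyl member: the two lie 0.6 kcal/mol apart, too close to call. The change from the gas phase to the conductor-like model of toluene moves the fluoro member's barrier by +0.7 kcal/mol and the tert-butyl member's by +0.2 kcal/mol: the gap (the tert-butyl member's barrier less the fluoro member's) goes from +1.1 kcal/mol to +0.6 kcal/mol and so moves by 0.5 kcal/mol. Among 164 counted pairs that 66 reactions of the class form, the same change of medium moves a barrier by 0.3 kcal/mol in the median and a pair's gap by 0.1 kcal/mol, sizes without sign; eight of ten gaps move by 0.3 kcal/mol or less; among the 102 pairs with a called gap in the gas phase the order is the same in the conductor-like model of toluene for 98, the other way round for none and too close to call for 4; this pair is among those counted. When a further pair of the class is taken up, carry the gap over from the gas phase to the conductor-like model of toluene unchanged and allow 0.3 kcal/mol, which covers eight cases of ten; the barriers themselves move at least twice as far: 0.3 kcal/mol in the median against 0.1 kcal/mol; how true the continuum model is lies outside these numbers. The gap of this pair moves by 0.5 kcal/mol, which lies beyond the 0.3 kcal/mol that covers eight cases of ten; and the order that is called in the gas phase cannot be called in the conductor-like model of toluene.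

How often such an estimate holds was counted on some computed cases of the class; for further cases it may hold less often.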